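`C/C(CC#N)=[C:2]1\[CH2:8][C:4](=O)[O:7]1`

Which bonds among C2, C8, C4 and O7 have to be made and broken as you read `C/C(CC#N)=[C:2]1\[CH2:8][C:4](=O)[O:7]1>>CC(CC#N)=[C:2]=[O:7].O=[C:4]=[CH2:8]` from left to right? The step drawn here, read from left to right, is a [2+2] cycloreversion of a 4-alkylidene beta-lactone to two ketenes.

Start on the left, with one molecule and its four-membered ring of C2, C8, C4 and O7. Go round it: C2 is bonded to C8 and to O7, and C4 is bonded to C8 and to O7, so O7 is the ring oxygen bridging C2 and C4, and C8, a methylene, bridges them as well. What does each of these atoms carry beyond the ring? C8 carries its two hydrogens. O7 carries nothing further. C4 carries a carbonyl oxygen, so C4 and O7 make up the ester linkage of the lactone. C2 carries no hydrogen; it has a double bond to an unlabelled carbon, and that carbon bears a methyl group and a cyanomethyl group.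

Now take the four ring bonds in turn. C8-C2 breaks. C4-O7 breaks. These two bonds share no atom, so the ring comes apart into two fragments, one holding C2 and O7, the other holding C4 and C8. What about the two ring bonds that remain? C8-C4 rises to a double bond, and O7-C2 rises to a double bond.

On the right stand two molecules. C2 now bears double bonds to O7 and to the unlabelled carbon, which gives the ketene with the methyl and cyanomethyl groups. C4 bears double bonds to C8 and to its carbonyl oxygen, which gives the unsubstituted ketene, with C8 as its methylene end.

B3LYP-D3(BJ)/def2-SVP for energies, geometries and harmonic frequencies alike, an ideal gas at 298.15 K and 1 atm; in this class one molecule passes through the saddle point, and barriers count from the reactant at its lowest located minimum. The Gibbs free energy of activation is the electronic barrier plus the changes in zero-point energy and thermal enthalpy, plus the entropy term, which is minus the temperature times the change in entropy. This reaction's barrier: 48.6 kcal/mol in electronic energy, 45.2 kcal/mol in free energy; the correction is -3.4 kcal/mol. By itself the entropy term is -0.9 kcal/mol: on one molecule's way to the saddle point, translation and nearly all rotation stay as they were. 55 reactions of the class are counted: their median correction is -3.2 kcal/mol, and four of five run from -3.7 kcal/mol to -2.8 kcal/mol; here it lies inside that range. For a further reaction of the class: its electronic barrier less 3.2 kcal/mol, margin 0.5 kcal/mol: enough in at least four of five counted reactions. 48.6 kcal/mol less 3.2 kcal/mol leaves 45.4 kcal/mol; computed: 45.2 kcal/mol; the gap, 0.2 kcal/mol, lies inside the margin.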